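Let us write the step on the board: `CO[C:2](=[CH2:9])[CH-:3][N+:7](C1CC1)=[CH2:4]>>CO[C:2]1=[CH:3][N:7](C2CC2)[CH2:4][CH2:9]1`. On the left, C2 carries a methoxy group and a double bond to the methylene end C9. Next to C2 stands C3, a carbon with one hydrogen and the formal negative charge. C3 is bonded to N7, which carries the formal positive charge and a cyclopropyl group. N7 is doubly bonded to C4, a second methylene end. So the chain runs C9, C2, C3, N7, C4, with a methylene carbon at each end.

The step drawn here, read from left to right, is a 1,5-electrocyclisation of a C-vinyl azomethine ylide.

What must change? C4-C9 forms, and that closes a five-membered ring of C2, C3, N7, C4 and C9. In the drawn product, C3-C2 rises to a double bond. N7-C4 drops to a single bond, and C2-C9 drops to a single bond too. The methoxy group stays on C2, the cyclopropyl group stays on N7, and the product carries no formal charges.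

We have one set of structures here: the saddle point and the minima on both sides of it were optimised at B3LYP-D3(BJ)/def2-SVP, and each further level is a single point on those geometries. Three questions go on the board. How high is the barrier to joining C4 and C9? How far does that number shift from level to level? And what does the whole step release at each level?

For everything that comes, energies are given in electronic energy at B3LYP-D3(BJ)/def2-SVP in the gas phase and a barrier is counted from the reactant at its lowest located minimum, unless something else is named.

We take the shifts one level at a time, each counted from the level of the geometry. In the calculation, from B3LYP-D3(BJ)/def2-SVP to M06-2X/6-31G(d)//B3LYP-D3(BJ)/def2-SVP the barrier, counted from the reactant at its lowest located minimum, moves by 1.0 kcal/mol: the two values count as about the same; both barriers are in electronic energy in the gas phase. On the next line of the board, from B3LYP-D3(BJ)/def2-SVP to PBE0-D3(BJ)/def2-TZVP//B3LYP-D3(BJ)/def2-SVP the barrier, counted from the reactant at its lowest located minimum, falls by 1.2 kcal/mol; both barriers are in electronic energy in the gas phase. On the third line, from B3LYP-D3(BJ)/def2-SVP to ωB97X-D/def2-TZVP//B3LYP-D3(BJ)/def2-SVP the barrier, counted from the reactant at its lowest located minimum, moves by 1.0 kcal/mol: the two values count as about the same; both barriers are in electronic energy in the gas phase.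

Now we write down the barriers themselves, with the levels in the same order. In the calculation, the barrier in electronic energy above the reactant at its lowest located minimum in the gas phase, always with the saddle point and the minima on both sides as optimised at B3LYP-D3(BJ)/def2-SVP, comes to 12.2 kcal/mol at B3LYP-D3(BJ)/def2-SVP, 11.2 kcal/mol at M06-2X/6-31G(d), 11.0 kcal/mol at PBE0-D3(BJ)/def2-TZVP and 11.2 kcal/mol at ωB97X-D/def2-TZVP.

That leaves the energy of the whole step, from the open chain to the closed ring. We start the column with a reaction energy that comes to -37.1 kcal/mol between the reactant and the product, each at its lowest located minimum, in electronic energy at B3LYP-D3(BJ)/def2-SVP in the gas phase. Beneath it we write a reaction energy that comes to -45.4 kcal/mol between the reactant and the product, each at its lowest located minimum, in electronic energy at M06-2X/6-31G(d)//B3LYP-D3(BJ)/def2-SVP in the gas phase. The next entry is a reaction energy that comes to -42.0 kcal/mol between the reactant and the product, each at its lowest located minimum, in electronic energy at PBE0-D3(BJ)/def2-TZVP//B3LYP-D3(BJ)/def2-SVP in the gas phase. The column closes with a reaction energy that comes to -44.0 kcal/mol between the reactant and the product, each at its lowest located minimum, in electronic energy at ωB97X-D/def2-TZVP//B3LYP-D3(BJ)/def2-SVP in the gas phase.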